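`[H]/[N:1]=[CH:4]/C(=C)[C:2](C)([OH:8])[CH:3]=C`

A: Start with the ring of reacting atoms at the saddle point. It has six members: N1, C4, C3, C2, O8 and H8. The starting material is `[H]/[N:1]=[CH:4]/C(=C)[C:2](C)([OH:8])[CH:3]=C`, and the product is `C=C([CH:4]([NH2:1])[CH:3]=C)[C:2](C)=[O:8]`.

B: Read the bonds off for me.

A: C2 carries a methyl group, the hydroxyl oxygen O8 and the vinyl carbon C3. The vinyl group leaves C2, so C2-C3 breaks. It lands on the imine carbon, so C4-C3 forms. The hydroxyl hydrogen crosses over as well: O8-H8 breaks and N1-H8 forms.

B: And the two bonds that stay in place?

A: C2-O8 rises to a double bond, which gives the ketone. C4-N1 drops to a single bond, which gives the amine.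

B: So two bonds form and two break in the same step. How high is the barrier, and how does that number depend on the level that is asked?

A: The convention comes before any energy: what follows is electronic energy at B3LYP-D3(BJ)/def2-SVP in the gas phase wherever nothing else is named, with each barrier counted from the minimum at the reactant end of the path. The saddle point and the minima on both sides were optimised there, and every other level is a single point on those structures.

B: Then the geometry's own level, please.

A: For the vinyl and hydrogen transfer, the calculation finds a barrier of 55.9 kcal/mol in electronic energy above the minimum at the reactant end of the path at B3LYP-D3(BJ)/def2-SVP in the gas phase.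

B: What comes out once the dispersion term is left away?

A: That single point yields a barrier of 56.9 kcal/mol in electronic energy above the minimum at the reactant end of the path at B3LYP/def2-SVP//B3LYP-D3(BJ)/def2-SVP in the gas phase.

B: Next the two levels with the other basis set.

A: One of them returns a barrier of 63.8 kcal/mol in electronic energy above the minimum at the reactant end of the path at M06-2X/def2-TZVP//B3LYP-D3(BJ)/def2-SVP in the gas phase. From the other comes a barrier of 63.3 kcal/mol in electronic energy above the minimum at the reactant end of the path at ωB97M-V/def2-TZVP//B3LYP-D3(BJ)/def2-SVP in the gas phase.

B: Where does the product end lie?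

A: At the geometry's own level the step has a reaction energy in electronic energy between the minima at the two ends of the path at B3LYP-D3(BJ)/def2-SVP in the gas phase that comes to -5.1 kcal/mol. The next level in the row shows a reaction energy in electronic energy between the minima at the two ends of the path at B3LYP/def2-SVP//B3LYP-D3(BJ)/def2-SVP in the gas phase that comes to -6.0 kcal/mol.

B: And the remaining two?

A: Computed in turn, they are a reaction energy in electronic energy between the minima at the two ends of the path at M06-2X/def2-TZVP//B3LYP-D3(BJ)/def2-SVP in the gas phase that comes to -4.4 kcal/mol, and a reaction energy in electronic energy between the minima at the two ends of the path at ωB97M-V/def2-TZVP//B3LYP-D3(BJ)/def2-SVP in the gas phase that comes to -5.3 kcal/mol.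

B: Now the shifts of the barrier against the geometry's own level, in the same order.

A: As for dispersion, at B3LYP-D3(BJ)/def2-SVP, in electronic energy, the D3(BJ) dispersion term moves the barrier, counted from the minimum at the reactant end of the path, by 1.0 kcal/mol, which counts as about the same. In electronic energy in the gas phase, the change from B3LYP-D3(BJ)/def2-SVP to M06-2X/def2-TZVP//B3LYP-D3(BJ)/def2-SVP raises the barrier, counted from the minimum at the reactant end of the path, by 7.9 kcal/mol. In electronic energy in the gas phase, the change from B3LYP-D3(BJ)/def2-SVP to ωB97M-V/def2-TZVP//B3LYP-D3(BJ)/def2-SVP raises the barrier, counted from the minimum at the reactant end of the path, by 7.4 kcal/mol.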